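Which bonds have to be made and broken in `O=[N+]([O-])c1ccc([C@@:6]2(C(F)(F)F)[CH2:8][C:5](=O)[O:9]2)cc1>>O=[C:5]=[CH2:8].O=[N+]([O-])c1ccc([C:6](C(F)(F)F)=[O:9])cc1`? C8-C6 and O9-C5 break. C8-C5 rises to a double bond, and C6-O9 rises to a double bond. Atoms that start apart stay apart: nothing here joins a pair that had no bond in the reactant.

What does the starting molecule look like around these atoms? In `O=[C:5]1[CH2:8][C@@:6](c2ccc([N+](=O)[O-])cc2)(C(F)(F)F)[O:9]1`, C6 is joined to C8, C8 to C5, C5 to O9 and O9 back to C6, so the ring has four atoms. C5 carries a carbonyl oxygen outside the ring. The ring is a lactone. C8 is a methylene carbon. C6 bears the trifluoromethyl group and the para-nitrophenyl ring, and with C8 and O9 as its other two neighbours it carries four different groups.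

Where do the two cuts leave the ring atoms? C8-C6 and O9-C5 share no atom, so the ring comes apart into two pairs. C5 stays with C8, and C6 stays with O9.

What are these pairs as molecules? The pair C5 and C8, with the carbonyl oxygen on C5 and two hydrogens on C8, is the ketene `[CH2:8]=[C:5]=O`. The pair C6 and O9 is the ketone `[O:9]=[C:6](c1ccc([N+](=O)[O-])cc1)C(F)(F)F`. O9, a ring oxygen with two single bonds in the reactant, is the carbonyl oxygen there, and C6 holds the trifluoromethyl group and the para-nitrophenyl ring beside it. The carbonyl group at C5 stands on both sides of the arrow, and the nitro group is carried through unchanged. One molecule enters and two leave.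

How high is the saddle point between the lactone and these two molecules?

No structure was relaxed in a solvent: each number there rests on single points at the gas-phase geometries and is set against the gas phase; energies are electronic, at B3LYP-D3(BJ)/def2-SVP, the barrier counted from the minimum at the reactant end of the path; 0.5 kcal/mol or less counts as about the same. The calculation gives the opening of the lactone a barrier of 53.1 kcal/mol in the gas phase.

In acetonitrile the conductor-like model raises the barrier by 2.0 kcal/mol and SMD raises it by 2.7 kcal/mol. In toluene the conductor-like model raises the barrier by 1.0 kcal/mol and SMD raises it by 1.4 kcal/mol. Acetonitrile leaves the barrier 1.0 kcal/mol above where toluene leaves it, both in the conductor-like model.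

The charges are IAO charges. The labelled atoms are C5, C8, C6 and O9, the atoms of the ring as drawn in the reactant; at them C8-C6 and O9-C5 break, C8-C5 rises to a double bond and C6-O9 rises to a double bond. At the transition state the labelled atoms bear 0.29 e more charge, signs aside, than at the reactant end of the path. Take 100 steps computed alike whose labelled atoms bear over 0.10 e more charge, signs aside, at the transition state: acetonitrile in the conductor-like model lowers the barrier in 62 of them, leaves it about the same in 21 and raises it in 17; this step is among the 17 with the higher barrier; in SMD acetonitrile raises this step's barrier.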